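Which bonds have to be made and broken in `O=[C:1]1[CH2:5][CH2:2][C@@H:6]1c1ncco1>>O=[C:1]=[CH2:5].c1coc([CH:6]=[CH2:2])n1`, and what stands on each side of the step?

The step drawn here, read from left to right, is a [2+2] cycloreversion of a cyclobutanone to a ketene and an alkene.

C5-C2 and C6-C1 are the two bonds that break, and they lie opposite each other in the ring. No pair of atoms that is unbonded in the reactant becomes bonded in the products. The other two ring bonds change in kind: C5-C1 rises to a double bond, and C2-C6 rises to a double bond.

The reactant `O=[C:1]1[CH2:5][CH2:2][C@@H:6]1c1ncco1` is one molecule, a ketone whose carbonyl group is part of a ring of four carbon atoms. C1 is the carbonyl carbon. C5 and C2 are methylene groups. C6 is the one ring carbon with a substituent, an oxazole ring joined through its carbon between nitrogen and oxygen, and C6 is drawn as a stereocentre with one hydrogen.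

The cut divides the ring into two pairs of carbons. C1 and C5 leave with the carbonyl oxygen as the ketene `O=[C:1]=[CH2:5]`, in which C1 bears two double bonds and C5 is a methylene end. C2 and C6 leave with the oxazole ring as the alkene `c1coc([CH:6]=[CH2:2])n1`, a vinyl oxazole in which C2 is the methylene end. C6 carries no stereo mark on the product side.

In this class one molecule becomes two; energies, geometries and harmonic frequencies alike come from B3LYP-D3(BJ)/def2-SVP, gas phase; each reaction energy is the difference between the separate, relaxed molecules of the two sides: what the product side has, less what the reactant side has. The electronic reaction energy of this step, 23.8 kcal/mol, becomes 19.1 kcal/mol with zero-point energy: the correction amounts to -4.7 kcal/mol. Splitting one molecule into two turns some vibrations into free motion; each vibration holds zero-point energy even at absolute zero, and the product side carries less of that energy. Over 8,144 computed steps of every class in which one molecule becomes two (up to 24 non-hydrogen atoms), the correction has a median of -3.8 kcal/mol, and four in five lie between -5.0 kcal/mol and -2.4 kcal/mol; for a step whose class is not counted, that gives: electronic reaction energy less 3.8 kcal/mol, margin 1.4 kcal/mol. For the 53 steps counted in this class alone the correction has a median of -4.6 kcal/mol and spans -5.0 kcal/mol to -4.4 kcal/mol in four cases of five; the step told here stands inside that range. Knowing the class sharpens the estimate: take 4.6 kcal/mol off the electronic reaction energy of a further step to reach the one with zero-point energy, margin 0.4 kcal/mol, as far as that range reaches from the median; neither margin says how accurate a reaction energy is at this level: each measures the spread of the correction. This step by the coarser rule: 20.0 kcal/mol, against 19.1 kcal/mol from the calculation, a gap of 0.9 kcal/mol, inside that rule's margin of 1.4 kcal/mol. By the class's median, 23.8 kcal/mol less 4.6 kcal/mol, the estimate for this step is 19.2 kcal/mol: a gap of 0.1 kcal/mol to the computed 19.1 kcal/mol, inside the class's margin of 0.4 kcal/mol; here the class's rule comes nearer.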